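What is the barrier of the step `N#C[C:1]#[N+:5][O-:4].CC(=O)C1=CC(=O)[CH:2]=[CH:6]C1=O>>CC(=O)C1=CC(=O)[C@H:2]2[C:1](C#N)=[N:5][O:4][C@H:6]2C1=O`, and on what choices does that number depend?

The answer starts from the drawn structures. C1 carries the cyano group and is bonded to N5, which carries O4. On the other molecule, C2 and C6 are the two carbons of a ring double bond, and each of them stands next to a ring carbonyl group. The acetyl group sits on the other ring double bond, on the carbon beside the carbonyl group that flanks C6. In the product C1-C2 and O4-C6 are new bonds, C2-C6 drops to a single bond, C1-N5 drops from a triple to a double bond, and a ring closes through C1, N5, O4, C6 and C2. At the transition state the reacting atoms form a ring of five atoms.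

The step drawn here, read from left to right, is a 1,3-dipolar cycloaddition of a nitrile oxide to an alkene.

From the structures one would expect the two carbonyl groups beside C2 and C6 to make this double bond strongly electron-poor and a good partner for the dipole. The forecaster thought that the cyano group should weaken the nucleophilic character of the dipole, but that the small linear dipole should still be reactive. The forecaster expected the trade of pi bonds for two new sigma bonds to release energy. It thought that lost conjugation in the quinone and the fused ring system should offset some of that gain.

For the answer, here the level is ωB97M-V/def2-TZVP//B3LYP-D3(BJ)/def2-SVP in the gas phase, energies are told in electronic energy and a barrier is measured from the separated molecules, save where something else is named. The calculation places the saddle point at a barrier of 12.2 kcal/mol above the separated molecules, in electronic energy at ωB97M-V/def2-TZVP//B3LYP-D3(BJ)/def2-SVP in the gas phase. The blind forecast of 11.0 kcal/mol for the barrier in electronic energy above the separated molecules at ωB97M-V/def2-TZVP//B3LYP-D3(BJ)/def2-SVP in the gas phase was 1.2 kcal/mol too low, which counts as a hit.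

Zero-point energy is the vibrational energy that a molecule keeps even in its lowest state. Including that term gives a barrier of 12.1 kcal/mol above the separated molecules, in electronic energy with zero-point energy at ωB97M-V/def2-TZVP//B3LYP-D3(BJ)/def2-SVP in the gas phase. Enthalpy comes next, with a barrier of 11.7 kcal/mol above the separated molecules, in enthalpy at ωB97M-V/def2-TZVP//B3LYP-D3(BJ)/def2-SVP in the gas phase. Free energy brings a barrier of 23.3 kcal/mol above the separated molecules, in free energy (harmonic, 1 atm) at ωB97M-V/def2-TZVP//B3LYP-D3(BJ)/def2-SVP in the gas phase. Treating the low modes after Grimme brings a barrier of 24.1 kcal/mol above the separated molecules, in free energy (low modes after Grimme, 1 atm) at ωB97M-V/def2-TZVP//B3LYP-D3(BJ)/def2-SVP in the gas phase. Changing the standard state gives a barrier of 21.4 kcal/mol above the separated molecules, in free energy (harmonic, 1 M) at ωB97M-V/def2-TZVP//B3LYP-D3(BJ)/def2-SVP in the gas phase, and for the low modes after Grimme a barrier of 22.2 kcal/mol above the separated molecules, in free energy (low modes after Grimme, 1 M) at ωB97M-V/def2-TZVP//B3LYP-D3(BJ)/def2-SVP in the gas phase.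

Next comes the starting point of the count. The separated molecules have served as the zero so far. The other start is the complex of the two partners, the minimum at the reactant end of the path. From that complex the calculation has a barrier of 17.4 kcal/mol above the complex of the two partners, in electronic energy at ωB97M-V/def2-TZVP//B3LYP-D3(BJ)/def2-SVP in the gas phase. With the low modes after Grimme, the same start gives a barrier of 18.2 kcal/mol above the complex of the two partners, in free energy (low modes after Grimme, 1 atm) at ωB97M-V/def2-TZVP//B3LYP-D3(BJ)/def2-SVP in the gas phase.

Where does the step lead? The step has a reaction energy that comes to -36.5 kcal/mol between the minima at the two ends of the path, in electronic energy at ωB97M-V/def2-TZVP//B3LYP-D3(BJ)/def2-SVP in the gas phase. It also shows a reaction energy that comes to -24.3 kcal/mol between the minima at the two ends of the path, in electronic energy at B3LYP-D3(BJ)/def2-SVP in the gas phase. The calculation adds a reaction energy that comes to -41.7 kcal/mol between the separate, relaxed molecules of the two sides, in electronic energy at ωB97M-V/def2-TZVP//B3LYP-D3(BJ)/def2-SVP in the gas phase. The blind forecast of -36.0 kcal/mol for the reaction energy in electronic energy between the separate, relaxed molecules of the two sides at ωB97M-V/def2-TZVP//B3LYP-D3(BJ)/def2-SVP in the gas phase was 5.7 kcal/mol too high.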